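`CC[C:1]1(CC)[N:7]=[N:8][C:3](CC#N)(CC#N)[S:9]1`

Start at the two ring carbons of the reactant: C1 carries two ethyl groups, and C3 carries two cyanomethyl groups, each a methylene with a cyano group at its end. Neither carbon has a hydrogen on it. The step as drawn is `CC[C:1]1(CC)[N:7]=[N:8][C:3](CC#N)(CC#N)[S:9]1>>CC[C:1](CC)=[S+:9][C-:3](CC#N)CC#N.[N:7]#[N:8]`. As drawn, from left to right, this step is a loss of dinitrogen from a 2,5-dihydro-1,3,4-thiadiazole to a reactive thiocarbonyl ylide, which goes on to a thiirane in the Barton-Kellogg olefination. The reactant is a single five-membered ring made of two carbons, two nitrogens and one sulfur. N7 and N8 are the two nitrogens, joined by a double bond, and S9 is the sulfur. The reactant is drawn with no formal charges. The product side holds two separate molecules. One is dinitrogen, made of N7 and N8. The other is an open chain with C1, S9 and C3 in a row, a formal positive charge on S9 and a formal negative charge on C3. Two bonds break: C1-N7 and N8-C3. The ring is gone with them. The new bonds on the product side are extra bonds between atoms that were already joined: C1-S9 rises to a double bond, and N7-N8 rises to a triple bond. In the open chain, the formally negative carbon is the one with the two cyanomethyl groups, and the doubly bonded carbon at the other end is the one with the two ethyl groups. The class is one in which one molecule becomes two; a single level serves throughout, B3LYP-D3(BJ)/def2-SVP in the gas phase, for geometries and harmonic frequencies too; the two reaction energies told here are taken between the separate, relaxed molecules of the two sides, as the product side's energy less the reactant side's; free energies are for ideal gases at 298.15 K, each species at 1 atm; the entropy term of a correction is minus that temperature times the change of entropy, so a loss of entropy gives it a plus sign. This step's reaction energy is 19.0 kcal/mol in electronic energy and 2.5 kcal/mol in free energy: a correction of -16.5 kcal/mol. The entropy term alone comes to -14.0 kcal/mol: two molecules move and turn freely where one did, and what was vibration is now free motion; beside the entropy term stands -2.5 kcal/mol of zero-point energy and thermal enthalpy. Over 8,900 computed steps of every class in which one molecule becomes two (up to 27 non-hydrogen atoms), the corrections have their median at -15.2 kcal/mol; -17.1 kcal/mol to -13.4 kcal/mol holds four in five; without a class to go by, the rule by the count of molecules gives the estimate: the electronic reaction energy less 15.2 kcal/mol, with a margin of 1.9 kcal/mol. The margin is too narrow for some kinds of splitting, though, which take off about 18 kcal/mol. Among 36 counted steps of this class the median correction is -15.4 kcal/mol; -16.4 kcal/mol to -14.7 kcal/mol holds four in five; this step lies under that range. For a further step of the class: take 15.4 kcal/mol off its electronic reaction energy to obtain the one in free energy; margin 1.0 kcal/mol, that range's farthest reach from its median, which covers at least four in five of the counted steps; such a margin covers the correction alone and says nothing of how accurate either reaction energy is. Here the rule by the count of molecules yields 3.8 kcal/mol and the calculation 2.5 kcal/mol: a gap of 1.3 kcal/mol, inside that rule's margin of 1.9 kcal/mol. The class's rule on this step: 19.0 kcal/mol less 15.4 kcal/mol gives 3.6 kcal/mol, which lies 1.1 kcal/mol from the computed 2.5 kcal/mol, outside the class's margin of 1.0 kcal/mol; of the two the class's rule lands nearer. With the geometries unchanged, a better level, ωB97M-V/def2-TZVP, gives this step an electronic reaction energy of +14.3 kcal/mol. In free energy that makes -2.2 kcal/mol, which is downhill, not uphill.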